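`CO[C+]([CH:2]=[CH2:5])/[CH:8]=[CH:4]/C(C)(C)C`

Bonds to make and break, by label: C5-C4, C5-C2 and C8-C4, in `CO[C+]([CH:2]=[CH2:5])/[CH:8]=[CH:4]/C(C)(C)C>>COC1=[CH:8][C@H:4](C(C)(C)C)[CH2:5][CH+:2]1`. As drawn, from left to right, this step is a 4 pi electrocyclic ring closure of a pentadienyl cation.

Start with the reactant, `[CH2:5]=[CH:2][C+](/[CH:8]=[CH:4]/C(C)(C)C)OC`: an open chain of five carbons, running C5, C2, an unlabelled central carbon, C8, C4, with one positive charge in all. The formal charge stands on the central carbon, which carries a methoxy group through its oxygen and has no hydrogen. That carbon bears two arms. One arm is a vinyl group: C2 is a methine carbon double-bonded to C5, and C5 is a methylene end with two hydrogens and no substituent. The other arm starts at C8, a methine carbon double-bonded to C4, and C4 carries one hydrogen and a tert-butyl group. The C8-C4 double bond is drawn E. The chain ends are C5 and C4, and these are the atoms that join. C5-C4 forms, the one new bond of the step. C5-C2 drops to a single bond. C8-C4 drops to a single bond. All five chain carbons stay, and the methoxy and tert-butyl groups stay on the atoms that carry them. The product, `COC1=[CH:8][C@H:4](C(C)(C)C)[CH2:5][CH+:2]1`, holds a new five-membered carbon ring. A new double bond joins C8 to the methoxy-bearing carbon, C2 now bears the positive charge as a ring methine, C5 is a ring methylene, and C4 is a stereocentre, drawn with one configuration, bearing its hydrogen and the tert-butyl group.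

Barriers from the reactant at its lowest located minimum, in electronic energy, in the gas phase, on geometries optimised at B3LYP-D3(BJ)/def2-SVP. At B3LYP-D3(BJ)/def2-SVP this step's barrier is 22.8 kcal/mol, at ωB97M-V/def2-TZVP 20.6 kcal/mol: a move by -2.2 kcal/mol. In its class, 188 steps computed alike, the same change comes to -2.1 kcal/mol in the median and to between -4.1 kcal/mol and -0.4 kcal/mol in eight of ten: this step lies inside that span. Add the class's median to a barrier at B3LYP-D3(BJ)/def2-SVP: in eight of ten or more of these steps the sum lay within 2.0 kcal/mol of the barrier at ωB97M-V/def2-TZVP; on a next step of the class allow for as much. On this step itself 22.8 kcal/mol with the median added gives 20.7 kcal/mol, 0.1 kcal/mol from the 20.6 kcal/mol at ωB97M-V/def2-TZVP: within that allowance; taken as it is, the barrier at B3LYP-D3(BJ)/def2-SVP misses that at ωB97M-V/def2-TZVP by 2.2 kcal/mol; this step is itself among the 188 steps counted.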